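On seeing `CO` beside `C=C(N)N(C)N`, the forecaster thought of a double hydrogen transfer to a carbon-carbon double bond, with the reacting atoms closed into a ring. The labelled reaction is `[OH:1][CH3:8].CN(N)[C:7](N)=[CH2:5]>>[O:1]=[CH2:8].CN(N)[CH:7](N)[CH3:5]`. Read off the drawn structures, two bonds form, C5-H8 and C7-H1, and two break, C8-H8 and O1-H1. In the products `[CH2:8]=[O:1]` and `[CH3:5][CH:7](N)N(C)N`, C8-O1 rises to a double bond and C7-C5 drops to a single bond. C7 carries both nitrogen substituents, an amino group and a methylated hydrazine nitrogen, while C5 is the terminal methylene end.

The forecaster reasoned that the two nitrogen groups on C7 should make C5 the nucleophilic carbon and C7 the one able to stabilise a positive charge. It reasoned that the favourable polarity would send the hydroxyl hydrogen to C5 and the carbon-bound hydrogen to C7. The forecaster judged the given transfer to be the opposite pairing, and it expected this mismatch to put the barrier above that of the same transfer to a plain alkene. For the thermochemistry, the forecaster argued that the energy released on saturating the double bond would be trimmed by the loss of conjugation with the nitrogen atoms. It thought that the cost of taking two hydrogens from the alcohol should roughly cancel what remains. A nearly balanced reaction energy should, in the forecaster's view, go with a central transition state. For the geometry, the forecaster expected the hydrogen between the two carbons to sit near the middle. It reasoned that C5 would be a reluctant receiver of a hydridic hydrogen, so H8 might stay somewhat closer to C8 than to C5.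

The RGD1 data set gives the saddle point and the energies: electronic energies at B3LYP-D3/TZVP in the gas phase, each side as the set optimised it, each molecule on its own. Ours, on the set's geometries, are the bond orders (Wiberg, IAO basis) and the IAO charges, at B3LYP-D3(BJ)/def2-SVP. The set assigned the saddle point to this reaction with a trained classifier, and it reports no path followed from it at a DFT level.

At the saddle point the reacting atoms form a ring of six atoms: O1, H1, C7, C5, H8 and C8. The hydrogen shared by the two carbons comes up at once, and the optimised structure has C5-H8 at 1.28 Å at the transition state. On this forming bond, the forecast of 1.42 Å for C5-H8 was 0.14 Å too long, which counts as a hit. The other side of the same hydrogen is the bond to the methanol carbon, found as C8-H8 at 1.48 Å. The forecast of 1.33 Å for C8-H8 was 0.15 Å too short, which counts as a hit. Even so, the guess that H8 might stay closer to C8 does not hold: it sits closer to C5. The second hydrogen sits between oxygen and C7, where the geometry shows O1-H1 at 1.18 Å and C7-H1 at 1.41 Å.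

Bond orders describe the same picture in another measure. For the two forming bonds, the bond order of C7-H1 at the transition state, 0.37, is smaller than that of C5-H8, 0.58. For the two breaking bonds, the bond order of C8-H8 at the transition state, 0.37, is smaller than that of O1-H1, 0.51. The two bonds that only change their order appear with a C8-O1 bond order of 1.29 at the transition state and a C7-C5 bond order of 1.22. Expressed as shares of the change between reactants and products, C5-H8 has made 60% of its change in bond order, and C8-H8 has made 61% of its change in bond order. For the hydrogen coming from oxygen, O1-H1 has made 42% of its change in bond order, and C7-H1 has made 41% of its change in bond order. Comparing the two forming bonds in this measure, at the transition state, C5-H8 is further along than C7-H1. Over the whole ring, on average the four forming and breaking bonds stand at 51% of their change in bond order at the transition state. As to where the saddle point lies between the two sides, the blind forecast that the transition state would be central holds: the saddle point is central.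

The energies come next. The two sides differ by a reaction energy of -1.1 kcal/mol. The back reaction, from formaldehyde and the saturated product, has a reverse barrier of 46.5 kcal/mol above the separate products. In the forward direction the calculation gives a 45.4 kcal/mol barrier above the separate reactants. Against that figure, the blind forecast of 55.0 kcal/mol for the barrier was 9.6 kcal/mol too high.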